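`O=[c:7]1[nH][cH:6][c:2](O)[n:9]1O`

Both reactions start from the same five-membered ring, with the same carbonyl at C7, the same hydroxyl on N9 and the same hydroxyl on C2. In both, the ring contracts. N9-C7 breaks, C7-C6 forms, and a three-membered lactam is left carrying an open side chain. The four reacting atoms, C7, C6, C2 and N9, make up a four-membered ring at the transition state.

The hydrogen member is `O=[c:7]1[nH][cH:6][c:2](O)[n:9]1O>>O=[C:7]1N[CH:6]1/[C:2](O)=[N:9]/O` and the methyl member is `C[c:6]1[nH][c:7](=O)[n:9](O)[c:2]1O>>C[C@@:6]1(/[C:2](O)=[N:9]/O)N[C:7]1=O`. The one change is the group on C6: a hydrogen in `O=[c:7]1[nH][cH:6][c:2](O)[n:9]1O`, a methyl group in `C[c:6]1[nH][c:7](=O)[n:9](O)[c:2]1O`. C6 is itself a reacting atom, the carbon that takes on the new bond to C7. What does a methyl group at that spot do to the height of the climb? Which of the two bonds has moved further at the top, and does that depend on the group? Where does the charge sit?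

For the energies, the level is ωB97M-V/def2-TZVP//B3LYP-D3(BJ)/def2-SVP in the gas phase and the energies are given in electronic energy, unless something else is named; a barrier is counted from the minimum at the reactant end of the path. The calculation gives a clear answer on the climb: from the hydrogen member to the methyl member the barrier in electronic energy above the minimum at the reactant end of the path at ωB97M-V/def2-TZVP//B3LYP-D3(BJ)/def2-SVP in the gas phase goes up by 1.8 kcal/mol, from 64.8 kcal/mol to 66.6 kcal/mol.

Now to the two transition states. For what comes next, charges are IAO charges and bond orders are Wiberg bond orders in the IAO basis, at B3LYP-D3(BJ)/def2-SVP. The methyl group stands on C6. The bond to ask about at once is C7-C6, the new bond, set against N9-C7, the one that breaks. According to the calculation, N9-C7 is further along than C7-C6 at the transition state of the hydrogen member. Turning to the other member, at the transition state of the methyl member, C7-C6 is less advanced than N9-C7. As for where along the path the top lies, the transition state is central in both members. Setting the two side by side, the calculation finds that the two members are about the same in the share of its change in bond order that C7-C6 has made, the share of its change in bond order that N9-C7 has made and the charge on N9, all at the transition state.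

What about the carbon that bears the varied group? On that atom, the calculation finds that the charge on C6 at the transition state of the hydrogen member, -0.27 e, is more negative than that at the transition state of the methyl member, -0.07 e. Its new bonding partner is C7 with a charge of 0.53 e at the transition state of the hydrogen member in one case. In the other it is C7 with a charge of 0.51 e at the transition state of the methyl member.

Where does the step end in each case? By the calculation, the reaction energy in electronic energy between the minima at the two ends of the path at ωB97M-V/def2-TZVP//B3LYP-D3(BJ)/def2-SVP in the gas phase for the hydrogen member, 28.3 kcal/mol, and that for the methyl member, 28.2 kcal/mol, are about the same.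

Last comes the climb at the level of the geometries themselves. There the calculation gives a barrier for the hydrogen member of 63.8 kcal/mol in electronic energy above the minimum at the reactant end of the path at B3LYP-D3(BJ)/def2-SVP in the gas phase. For the other ring it gives a barrier for the methyl member of 64.4 kcal/mol in electronic energy above the minimum at the reactant end of the path at B3LYP-D3(BJ)/def2-SVP in the gas phase.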